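Student: How far apart do the two calculations put the barrier of this step, and what do I allow for on the next step of its kind?

Tutor: Look first at the groups on the reacting atoms in `C[N:4](O)[C:7](O)(O)[CH:2](N)[OH:3]>>C[N:4](O)[CH:2](N)[C:7](O)(O)[OH:3]`: C2 bears an amino group, a hydrogen and the hydroxyl oxygen O3, C7 bears two hydroxyl groups, and N4 bears a methyl group and a hydroxyl group. A carbon-nitrogen bond forms, a carbon-oxygen bond forms, a carbon-nitrogen bond breaks and a carbon-oxygen bond breaks: this step and the other members of its class, steps that start from one molecule, taken from two public data sets and computed anew, share this pattern of bonds. The sorting looks at the changing bonds and at which of them share an atom, at nothing beyond in the molecule; the members hold up to 10 non-hydrogen atoms. The reactant is a single open-chain molecule with no ring, no multiple bond and no formal charge. Its chain runs from N4 through C7 to C2, and C7 has no hydrogen on it. In the step, N4 and O3 trade carbons. C7-N4 breaks and C2-O3 breaks; C2-N4 forms and C7-O3 forms. At the saddle point the reacting atoms form a ring of four atoms. New in the product are N4 on C2 and O3 on C7: C2 now bears two nitrogens and a hydrogen, and C7 bears three hydroxyl groups and no nitrogen. Gas phase, electronic energies, barriers from the minimum at the reactant end of the path; the geometries come from B3LYP-D3(BJ)/def2-SVP. From B3LYP-D3(BJ)/def2-SVP to ωB97M-V/def2-TZVP this step's barrier goes from 82.6 kcal/mol to 87.8 kcal/mol: by +5.2 kcal/mol. That move has a median of +1.4 kcal/mol in its class (107 steps computed alike) and runs from -1.9 kcal/mol to +6.9 kcal/mol in eight of ten: this step lies inside that span. A median move of +1.4 kcal/mol is less than the scatter around it: the allowance counts for more than the median; the barrier at ωB97M-V/def2-TZVP of a next step computed alike is estimated by its barrier at B3LYP-D3(BJ)/def2-SVP with the class's median added, give or take 5.5 kcal/mol: the sum lay that near in eight of ten or more of the steps counted. With nothing added this step's barriers at B3LYP-D3(BJ)/def2-SVP and at ωB97M-V/def2-TZVP lie 5.2 kcal/mol apart; once the median is added the distance is 3.8 kcal/mol (the sum: 84.0 kcal/mol): within the allowance. This step belongs to the 107 steps counted.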